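The bonds to make and break, read off `C/[CH:7]=[CH:2]/[CH2:5][SiH2:3]c1ccc(F)cc1>>C[C@@H:7]([CH:2]=[CH2:5])[SiH2:3]c1ccc(F)cc1`: Si3-C7 has to form and Si3-C5 has to break. The step drawn here, read from left to right, is a 1,3-silyl shift of an allylsilane.

Start with the reactant. It has a chain of three carbons, C5, C2 and C7, with silicon on one end and a methyl group on the other. C5 is a methylene carbon, bonded to Si3 and to C2. C2 carries one hydrogen and is double-bonded to C7. C7 carries one hydrogen and the methyl group. The double bond is drawn trans, with C5 and the methyl group on opposite sides of it. Si3 has four bonds: two to hydrogen, one to C5 and one to a phenyl ring that has fluorine para to the silicon.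

Four bonds change, all among Si3, C5, C2 and C7. At silicon, Si3-C5 breaks and the new bond Si3-C7 forms. Within the chain, C2-C7 drops to a single bond and C5-C2 rises to a double bond. What is new in the product is therefore the Si3-C7 bond and a terminal double bond. C5 now bears two hydrogens and its double bond to C2, with silicon gone from it. C7 now bears four different groups: silicon, hydrogen, methyl and the vinyl group, which makes it a stereocentre, drawn as one enantiomer. The fluorophenyl ring and the two hydrogens on silicon keep their bonds throughout, and the methyl group stays on C7. Both molecules are neutral as drawn, with a formal charge on no atom.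

Barriers from the reactant at its lowest located minimum, in electronic energy, in the gas phase, on geometries optimised at B3LYP-D3(BJ)/def2-SVP. Between B3LYP-D3(BJ)/def2-SVP and ωB97M-V/def2-TZVP this step's barrier moves by -2.7 kcal/mol: from 48.6 kcal/mol to 45.9 kcal/mol. Its class, 135 steps computed alike, has a median of -1.4 kcal/mol for that change, with eight of ten from -2.7 kcal/mol to 0.0 kcal/mol: this step lies at the lower edge of that span. In eight of ten or more of these steps the class's median, added to the barrier at B3LYP-D3(BJ)/def2-SVP, gave the barrier at ωB97M-V/def2-TZVP to within 1.4 kcal/mol: on a next step of the class computed alike allow for that much. For this step the sum is 47.2 kcal/mol and the barrier at ωB97M-V/def2-TZVP 45.9 kcal/mol: 1.3 kcal/mol apart, within the allowance; with nothing added the two barriers lie 2.7 kcal/mol apart; this step is itself among the 135 steps counted.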